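In `C[Si](C)(C)C[C@@:6]1(F)[CH:9]=[CH:7][C:8]1=O>>C[Si](C)(C)C/[C:6](F)=[CH:9]/[CH:7]=[C:8]=O`, a fluorine atom and a trimethylsilylmethyl group sit on C6, and a carbonyl oxygen sits on the neighbouring ring carbon C8. As drawn, from left to right, this step is an electrocyclic ring opening of a cyclobutenone to a vinylketene. The reactant is one neutral molecule, a four-membered carbocyclic ketone with a carbon-carbon double bond in the ring. C6 is its only saturated ring carbon and is drawn as a stereocentre, with silicon two bonds away from it through a methylene carbon. C9 and C7 are the two alkene carbons, each bearing one hydrogen. The product is one neutral open-chain molecule, a ketene with an alkene attached at C7. The bond that joins the carbonyl carbon C8 to the fluorine-bearing carbon C6 breaks, and with C8-C6 gone the ring is lost. C9-C6 rises to a double bond, C8-C7 rises to a double bond, and C7-C9 drops to a single bond. In the product C8 carries two double bonds, one to C7 and one to oxygen, and C6 is an alkene carbon bearing the fluorine. The double bond at C6 is drawn with a defined configuration. In this class one molecule becomes another; geometries, harmonic frequencies and energies are all computed at B3LYP-D3(BJ)/def2-SVP in the gas phase; each reaction energy is the difference between the minima at the two ends of the path: what the product side has, less what the reactant side has. In electronic energy the reaction energy is -9.1 kcal/mol, with zero-point energy -10.0 kcal/mol: this step's correction comes to -0.9 kcal/mol. With the count of molecules unchanged no vibration is won from free motion or lost to it; each vibration holds zero-point energy even at absolute zero, and the correction comes from how stiff the vibrations are on either side. Whatever the class, over 550 computed steps in which one molecule becomes another, the largest with 23 non-hydrogen atoms, the corrections have their median at +0.3 kcal/mol; -1.0 kcal/mol to +2.1 kcal/mol holds four in five; for any such step of a class not counted here the electronic reaction energy stands as the estimate; margin 1.8 kcal/mol. The 127 steps counted for this class have their median correction at -0.9 kcal/mol, and four in five of the corrections lie between -1.3 kcal/mol and -0.5 kcal/mol; this step lies inside that range. The finer rule puts the reaction energy with zero-point energy of a further step of the class at its electronic reaction energy less 0.9 kcal/mol, margin 0.4 kcal/mol (how far that range reaches from its median); a margin here is on the correction alone, not on the reaction energy's own accuracy. Worked on this step, the rule by the count of molecules keeps -9.1 kcal/mol; computed: -10.0 kcal/mol; 0.9 kcal/mol apart, inside the count's margin of 1.8 kcal/mol. The class's rule on this step: -9.1 kcal/mol less 0.9 kcal/mol gives -10.0 kcal/mol, which is the computed value to the tenth; on this step the class's rule is the closer of the two.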